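`C[Si](C)(C)/[CH:6]=[CH:3]/[CH2:2][B:9](Cl)Cl>>C[Si](C)(C)[C@H:6]([CH:3]=[CH2:2])[B:9](Cl)Cl`

`Cl[B:9](Cl)[CH2:2]/[CH:3]=[CH:6]/Cc1ccccc1>>Cl[B:9](Cl)[C@H:6](Cc1ccccc1)[CH:3]=[CH2:2]`

Taken from left to right as drawn, the one reaction is a 1,3-borotropic shift of an allylboron compound and so is the other.

The single change between the two reactions is the group on C6: the trimethylsilyl member carries a trimethylsilyl group there, the benzyl member a benzyl group. On the left-hand side of each reaction stands an allylboron compound: B9, with its two chlorines, is bonded to the methylene carbon C2, C2 is bonded to C3, and C3 is double-bonded to C6. On the right-hand side stands an isomer in which B9 is bonded to C6, and C2 is a terminal methylene carbon double-bonded to C3. In both members the B9-C6 bond forms and the B9-C2 bond breaks. C2-C3 rises to a double bond, and C3-C6 drops to a single bond. On the left-hand side the changed group stands on C6, with C3 and C2 between it and B9. On the right-hand side it shares C6 with B9. In the trimethylsilyl member, silicon is the atom bonded to C6. In the benzyl member, that atom is a methylene carbon, and the phenyl ring is attached to this methylene carbon.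

Neither kind of energy has structures of its own: structures and harmonic frequencies are those of B3LYP-D3(BJ)/def2-SVP; for both members the reaction energy is taken between the reactant and the product, each at its lowest located minimum, right-hand side less left-hand side; the four reaction energies are computed at B3LYP-D3(BJ)/def2-SVP for the gas phase; reaction energies are ranked with their signs, the more negative being the lower, and not ranked at 1.0 kcal/mol or less apart; in the zero-point-corrected energy each molecule's electronic energy is raised by the zero-point energy of its harmonic vibrations. For the reaction energy in electronic energy the calculation returns -5.6 kcal/mol for the trimethylsilyl member and 1.9 kcal/mol for the benzyl member: a difference of 7.5 kcal/mol, and the trimethylsilyl member lies lower. In the zero-point-corrected energy the trimethylsilyl member shows a reaction energy of -5.4 kcal/mol, the benzyl member one of 1.8 kcal/mol: the trimethylsilyl member is lower in reaction energy by 7.2 kcal/mol. On paper, the benzyl member's reaction forwards and the trimethylsilyl member's backwards add up to an exchange, whose energy is the benzyl member's reaction energy less the trimethylsilyl member's. The trimethylsilyl member's reaction energy shifts by +0.2 kcal/mol between electronic energy and the zero-point-corrected energy; the benzyl member's shifts by -0.1 kcal/mol; the difference reads +7.5 kcal/mol in electronic energy and +7.2 kcal/mol in the zero-point-corrected energy and so changes by 0.3 kcal/mol. In this class, where 88 pairs of 89 reactions are counted, the median shift of a reaction energy is 0.2 kcal/mol in size, the median change of a difference 0.4 kcal/mol; eight in ten differences change by 0.6 kcal/mol or less; a lower member can be named in electronic energy in 69 pairs: in the zero-point-corrected energy the same member is lower in 69, the other in none, and the call is too close in none; that count includes this pair. If the pair is a new one of this class, the difference in the zero-point-corrected energy can be put equal to the one in electronic energy, a rule that is off by 0.6 kcal/mol or less eight times out of ten; the lower member stays the lower in 69 of 69 pairs that can be ranked; for a single reaction energy the median shift, 0.2 kcal/mol, is not above the 0.4 kcal/mol by which a difference changes; agreement between the two settings is counted; the accuracy of the harmonic treatment is a separate matter. The rule, applied to this pair, misses by 0.3 kcal/mol, within the 0.6 kcal/mol allowed; the ranking is the same both times: the trimethylsilyl member lies lower in electronic energy and in the zero-point-corrected energy.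

How often such an estimate holds was counted on some computed cases of the class; for further cases it may hold less often.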